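`N#CC/[CH:9]=[CH:4]/[CH2:2][B:6](Cl)Cl>>N#CC[C@H:9]([CH:4]=[CH2:2])[B:6](Cl)Cl`

`Cl[B:6](Cl)[CH2:2]/[CH:4]=[CH:9]/Cc1ccccc1>>Cl[B:6](Cl)[C@H:9](Cc1ccccc1)[CH:4]=[CH2:2]`

Read from left to right, both reactions drawn here are of one class: each is a 1,3-borotropic shift of an allylboron compound.

The cyanomethyl member and the benzyl member differ in one group, the one on C9: a cyanomethyl group in the cyanomethyl member, a benzyl group in the benzyl member. In each, a methylene carbon joins C9 to the rest of the group, which is a cyano group in the cyanomethyl member and a phenyl ring in the benzyl member. Each reactant is a dichloroborane: its boron atom, B6, is bonded to two chlorine atoms and to the methylene carbon C2. C2 is bonded to C4, and C4 is joined by a double bond to C9, which also carries one hydrogen. The change as drawn is the same for both members. The B6-C9 bond forms and the B6-C2 bond breaks. The C2-C4 bond rises to a double bond, and the C4-C9 bond drops to a single bond. The changed group stands on a reacting atom, C9, one end of the new bond to boron. In each product, B6 keeps both chlorine atoms and is bonded to C9, a stereocentre that bears a hydrogen, the changed group and a vinyl group made up of C4 and the terminal methylene C2.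

The two barriers have the same kind of zero: the reactant at its lowest located minimum; both levels use one set of geometries, optimised at B3LYP-D3(BJ)/def2-SVP; all barriers here are electronic energies in the gas phase; gaps of 1.0 kcal/mol or less are left uncalled.

The barriers at B3LYP/def2-SVP are 27.1 kcal/mol for the cyanomethyl member and 25.4 kcal/mol for the benzyl member; the gap is 1.7 kcal/mol, and the lower barrier is the benzyl member's.

The cyanomethyl member's barrier stands at 24.7 kcal/mol and the benzyl member's at 23.6 kcal/mol at B3LYP-D3(BJ)/def2-SVP: the two lie 1.1 kcal/mol apart, and the benzyl member has the lower barrier.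

Set against B3LYP/def2-SVP, B3LYP-D3(BJ)/def2-SVP moves the cyanomethyl member's barrier by -2.4 kcal/mol and the benzyl member's by -1.8 kcal/mol; the gap, the benzyl member's barrier less the cyanomethyl member's, goes from -1.7 kcal/mol to -1.1 kcal/mol: a move of 0.6 kcal/mol.

For the 130 pairs counted in this class, which 95 reactions make up, a gap moves by 0.6 kcal/mol in the median where a barrier moves by 2.5 kcal/mol (sizes alone), and by 1.1 kcal/mol or less in eight pairs of ten; 90 of the pairs have a gap that is called at B3LYP/def2-SVP: at B3LYP-D3(BJ)/def2-SVP the order is kept in 83 of these, turned round in none and too close to call in 7; the count takes in this pair too.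

As for a further pair of this class, the estimate of the gap at B3LYP-D3(BJ)/def2-SVP is the gap at B3LYP/def2-SVP, to within 1.1 kcal/mol in eight cases of ten; a single barrier is another matter: its median move, 2.5 kcal/mol, is at least twice the gap's, 0.6 kcal/mol; what is counted is what the change of level does to a pair's gap, not the error of either level.

Here the gap moves by 0.6 kcal/mol, which is within the allowance of 1.1 kcal/mol; the pair's order holds: the benzyl member has the lower barrier at B3LYP/def2-SVP and at B3LYP-D3(BJ)/def2-SVP.

How often such an estimate holds was counted on some computed cases of the class; for further cases it may hold less often.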